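All four paths start from the same two molecules, the diene `[CH2:3]=[CH:7][C:8](=[CH2:5])Cl` and the imine `CC/[CH:1]=[N:2]/C`. On each path the end carbons of the diene, C3 and C5, bond to the two ends of the imine unit: C1, which bears the ethyl group, and N2, which bears the methyl group. Each pairing makes one carbon-carbon bond and one carbon-nitrogen bond, and every product contains a six-membered ring. As drawn, C1-N2 drops to a single bond, C3-C7 and C5-C8 drop to single bonds, and C7-C8 rises to a double bond. The chlorine atom stands on C8, between C5 and C7, and C3 lies beyond C7; the two ends of the diene differ.

The fork is therefore one of pairing. In the para orientation, `Cl[C:8]([CH:7]=[CH2:3])=[CH2:5].CC/[CH:1]=[N:2]/C>>CC[C@@H:1]1[CH2:3][CH:7]=[C:8](Cl)[CH2:5][N:2]1C`, C3-C1 and C5-N2 form. In the meta orientation, `Cl[C:8]([CH:7]=[CH2:3])=[CH2:5].CC/[CH:1]=[N:2]/C>>CC[C@@H:1]1[CH2:5][C:8](Cl)=[CH:7][CH2:3][N:2]1C`, C5-C1 and C3-N2 form. Each orientation comes in an exo and an endo form, named by the ethyl group, with the same two bonds forming. That makes four paths: exo para, endo para, exo meta and endo meta. At each transition state the reacting atoms form a ring of six atoms. How far has each new bond come on each path? How high is each barrier, and does the orientation or the exo or endo form separate the paths?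

Lengths and bond orders at each transition state answer the opening question. The bond orders are of Wiberg's kind, in the IAO basis, at B3LYP-D3(BJ)/def2-SVP. In the para orientation, the calculation finds 2.54 Å for C3-C1 and 1.89 Å for C5-N2 at the transition state of the exo para path. There, C3-C1 stands at 24% of its change in bond order, and C5-N2 stands at 50% of its change in bond order. The endo form of this orientation shows 2.23 Å for C3-C1 and 2.03 Å for C5-N2 at the transition state of the endo para path. In bond order, C3-C1 stands at 37% of its change in bond order, and C5-N2 stands at 44% of its change in bond order.

The meta orientation comes, in its exo form, to 2.50 Å for C5-C1 and 1.91 Å for C3-N2 at the transition state of the exo meta path. Here C5-C1 stands at 25% of its change in bond order, and C3-N2 stands at 49% of its change in bond order. Its endo form has 2.24 Å for C5-C1 and 2.03 Å for C3-N2 at the transition state of the endo meta path. Again in bond order, C5-C1 stands at 36% of its change in bond order, and C3-N2 stands at 43% of its change in bond order.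

The next question concerns the energy of these four structures. Throughout, energies are given in electronic energy at ωB97M-V/def2-TZVP//B3LYP-D3(BJ)/def2-SVP in the gas phase and a barrier is counted from the separated molecules, unless something else is named. In rising order of the barrier in electronic energy above the separated molecules at ωB97M-V/def2-TZVP//B3LYP-D3(BJ)/def2-SVP in the gas phase: the exo meta path, 23.0 kcal/mol; the exo para path, 24.1 kcal/mol; the endo meta path, 25.5 kcal/mol; the endo para path, 27.4 kcal/mol. Comparing the two orientations in their exo forms, the exo meta path is favoured over the exo para path, of the paths computed. For this pair, the barrier in electronic energy above the separated molecules at ωB97M-V/def2-TZVP//B3LYP-D3(BJ)/def2-SVP in the gas phase of the exo para path lies 1.1 kcal/mol above that of the exo meta path. The two endo paths stand against the same reference: the barrier in electronic energy above the separated molecules at ωB97M-V/def2-TZVP//B3LYP-D3(BJ)/def2-SVP in the gas phase of the endo meta path lies 2.5 kcal/mol above that of the exo meta path, and the barrier in electronic energy above the separated molecules at ωB97M-V/def2-TZVP//B3LYP-D3(BJ)/def2-SVP in the gas phase of the endo para path lies 4.4 kcal/mol above that of the exo meta path.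

What sets the transition states apart? Which new bond has come further on each exo path? At the transition state of the exo para path, C5-N2 is further along than C3-C1, and at the transition state of the exo meta path, C3-N2 is further along than C5-C1. Where does each structure stand along its path? For the exo pair, the transition state of the exo para path is early, and the transition state of the exo meta path is early. For the endo pair, the transition state of the endo meta path is early, and the transition state of the endo para path is central.

What remains is the energy of the products themselves. In rising order of the reaction energy in electronic energy between the separate, relaxed molecules of the two sides at ωB97M-V/def2-TZVP//B3LYP-D3(BJ)/def2-SVP in the gas phase: the exo meta path, -33.8 kcal/mol, and the endo meta path, -33.7 kcal/mol, and the endo para path, -33.7 kcal/mol, and the exo para path, -33.7 kcal/mol, about the same.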